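The question is this: for the step `C=[C:6](C)[NH2:2].C/[N:8]=[CH:9]/C>>C=[C:6](C)[N:8](C)[CH:9](C)[NH2:2]`, how large is the difference in its barrier between two kinds of calculation on one set of geometries, does the step go with its class, and what is to be allowed for on a next step of that class? C9-N2 forms, N8-C6 forms, C6-N2 breaks, and C9-N8 drops to a single bond. By its class are meant the steps of two public data sets, computed anew, that share its pattern of bonds formed, broken and changed in order between the same elements. One partner is the enamine `C=[C:6](C)[NH2:2]`. Its C6 carries three groups: a methylene end joined by a double bond, a methyl group, and the amino group, whose nitrogen is N2 with two hydrogens on it. The other partner is the imine `C/[N:8]=[CH:9]/C`. Its double bond joins N8 to C9; N8 bears a methyl group and no hydrogen, and C9 bears a methyl group and one hydrogen. Neither molecule carries a formal charge, and neither does the product. The reacting atoms are C6, N2, N8 and C9, and at the saddle point they form a ring, in which N2 stands between C6 and C9, and N8 stands between C9 and C6. The amino group passes from C6 to C9, and N8 takes its place on C6. The methylene end and the methyl group on C6 stay as drawn, as do the methyl groups on N8 and C9, and no hydrogen changes its atom. The two molecules end as one, `C=[C:6](C)[N:8](C)[CH:9](C)[NH2:2]`: what is new is that C9 bears two nitrogens, N2 and N8, beside its methyl group and hydrogen, and that N8 bears three carbons, C6, C9 and its methyl group. Barriers from the separated molecules, in electronic energy, in the gas phase, on geometries optimised at B3LYP-D3(BJ)/def2-SVP. From M06-2X/def2-TZVP to ωB97M-V/def2-TZVP this step's barrier goes from 57.6 kcal/mol to 56.5 kcal/mol: by -1.1 kcal/mol. For that change the class's median is -0.8 kcal/mol over 106 steps computed alike; eight of ten lie between -1.7 kcal/mol and 0.0 kcal/mol; this step lies inside that span. In eight of ten or more of these steps the class's median, added to the barrier at M06-2X/def2-TZVP, gave the barrier at ωB97M-V/def2-TZVP to within 0.9 kcal/mol: on a next step of the class computed alike allow for that much. This step's own sum, 56.8 kcal/mol, misses its barrier at ωB97M-V/def2-TZVP by 0.3 kcal/mol: within the allowance; without the median added the miss is 1.1 kcal/mol; this step is itself among the 106 steps counted.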